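Notes to self, one saddle point at several levels. Start with the drawing. In `O=C1CC[N+:1](=[CH2:2])[N-:3]1` the methylene end C2 is double-bonded to N1, which carries the formal positive charge and a ring methylene group; N3 carries the formal negative charge and is bonded to the ring carbonyl carbon. In `C1CC1[CH:6]=[CH2:7]` the alkene carbon C6 bears the cyclopropyl group and C7 is the terminal methylene.

The whole step as drawn: `O=C1CC[N+:1](=[CH2:2])[N-:3]1.C1CC1[CH:6]=[CH2:7]>>O=C1CC[N:1]2[CH2:2][C@@H:6](C3CC3)[CH2:7][N:3]12`. As drawn, from left to right, this step is a 1,3-dipolar cycloaddition of an azomethine imine to an alkene. C2-C6 and N3-C7 are the two bonds that form, C2-N1 drops to a single bond, and C6-C7 drops to a single bond. The product holds a new five-membered ring of N1, C2, C6, C7 and N3, sharing N1 and N3 with the old ring, with the cyclopropyl group still on C6.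

The saddle point of this step, exo in shape, and the minima on both sides were optimised at B3LYP-D3(BJ)/def2-SVP in the gas phase; every other level here is a single point on those geometries. How high is the barrier, and what does the reaction energy come to? And how far does each number differ once the level changes while the geometries stay put?

Energies are given in electronic energy at B3LYP-D3(BJ)/def2-SVP in the gas phase and a barrier is counted from the separated molecules, unless something else is named. The step faces a barrier of 7.6 kcal/mol in electronic energy above the separated molecules at B3LYP-D3(BJ)/def2-SVP in the gas phase. For the whole step the calculation finds a -41.9 kcal/mol reaction energy in electronic energy between the separate, relaxed molecules of the two sides at B3LYP-D3(BJ)/def2-SVP in the gas phase.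

What does B3LYP/6-31G(d) make of the same structures? The step there has a barrier of 15.5 kcal/mol in electronic energy above the separated molecules at B3LYP/6-31G(d)//B3LYP-D3(BJ)/def2-SVP in the gas phase. Beside it stands a -34.3 kcal/mol reaction energy in electronic energy between the separate, relaxed molecules of the two sides at B3LYP/6-31G(d)//B3LYP-D3(BJ)/def2-SVP in the gas phase. With B3LYP-D3(BJ)/def2-SVP as the reference, B3LYP/6-31G(d)//B3LYP-D3(BJ)/def2-SVP gives a barrier, counted from the separated molecules, that is 7.9 kcal/mol higher, in electronic energy in the gas phase.

On to PBE0-D3(BJ)/def2-TZVP: how high is the saddle point now? This single point yields a barrier of 9.4 kcal/mol in electronic energy above the separated molecules at PBE0-D3(BJ)/def2-TZVP//B3LYP-D3(BJ)/def2-SVP in the gas phase. For the whole step it yields a -44.2 kcal/mol reaction energy in electronic energy between the separate, relaxed molecules of the two sides at PBE0-D3(BJ)/def2-TZVP//B3LYP-D3(BJ)/def2-SVP in the gas phase. With B3LYP-D3(BJ)/def2-SVP as the reference, PBE0-D3(BJ)/def2-TZVP//B3LYP-D3(BJ)/def2-SVP gives a barrier, counted from the separated molecules, that is 1.8 kcal/mol higher, in electronic energy in the gas phase.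

Then ωB97X-D/def2-SVP, on the same structures again. Here the step shows a barrier of 9.0 kcal/mol in electronic energy above the separated molecules at ωB97X-D/def2-SVP//B3LYP-D3(BJ)/def2-SVP in the gas phase. The two sides are set apart by a -51.5 kcal/mol reaction energy in electronic energy between the separate, relaxed molecules of the two sides at ωB97X-D/def2-SVP//B3LYP-D3(BJ)/def2-SVP in the gas phase. With B3LYP-D3(BJ)/def2-SVP as the reference, ωB97X-D/def2-SVP//B3LYP-D3(BJ)/def2-SVP gives a barrier, counted from the separated molecules, that is 1.4 kcal/mol higher, in electronic energy in the gas phase.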